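`C[C:8]#[N+:2][CH2-:9].COC[C:5]#[C:1]C>>COC[C:5]1=[C:1](C)[C:8](C)=[N:2][CH2:9]1`

`C[C:8]#[N+:2][CH2-:9].CC[C:5]#[C:1]C>>CC[C:5]1=[C:1](C)[C:8](C)=[N:2][CH2:9]1`

One class holds both reactions shown: taken from left to right as drawn, either one is a 1,3-dipolar cycloaddition of a nitrile ylide to an alkyne.

One group tells the two apart: C5 carries a methoxymethyl group in the methoxymethyl member and an ethyl group in the ethyl member. On the left-hand side of each stand two separate molecules. One is the same nitrile ylide in both members: a methyl group sits on C8, and N2 stands between C8 and the methylene carbon C9, with a formal plus charge on N2 and a formal minus charge on C9. The other is an alkyne with its triple bond between C1 and C5, a methyl group on C1 and the varied group on C5. On the right-hand side stands one molecule, with a five-membered ring of C5, C1, C8, N2 and C9. Two bonds form, the same in both members: C8-C1 and C9-C5. No pair of atoms loses its bond. C1-C5 is a double bond in the ring, the ylide's carbon-nitrogen triple bond has become a double bond, and the formal charges are gone. On both sides the varied group sits directly on C5, an atom whose bonds change. In the methoxymethyl member, its oxygen stands one carbon away from C5.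

A reaction energy is, for both members, the difference between the separate, relaxed molecules of the two sides, left-hand side subtracted from right-hand side; the same structures, those optimised at B3LYP-D3(BJ)/def2-SVP, are used at both levels; lower means more negative or less positive, and a lower member is named only where the two differ by more than 1.0 kcal/mol; the four reaction energies are electronic energies, computed for the gas phase.

At B3LYP-D3(BJ)/def2-SVP the methoxymethyl member shows a reaction energy of -92.7 kcal/mol, the ethyl member one of -90.7 kcal/mol: a difference of 2.0 kcal/mol, and the methoxymethyl member lies lower.

At B3LYP-D3(BJ)/def2-TZVP, -87.1 kcal/mol is computed as the reaction energy of the methoxymethyl member, -85.4 kcal/mol as that of the ethyl member: the methoxymethyl member is lower in reaction energy by 1.7 kcal/mol.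

The ethyl member's reaction energy less the methoxymethyl member's equals the energy of an exchange on paper, in which the ethyl member's reaction runs forwards and the methoxymethyl member's backwards.

As the level changes, the methoxymethyl member's reaction energy shifts by +5.6 kcal/mol, the ethyl member's by +5.3 kcal/mol; the difference reads +2.0 kcal/mol at B3LYP-D3(BJ)/def2-SVP and +1.7 kcal/mol at B3LYP-D3(BJ)/def2-TZVP and so changes by 0.3 kcal/mol.

For this class the count runs over 330 pairs, which draw on 305 reactions: by size, reaction energies shift by 5.7 kcal/mol in the median and differences change by 0.3 kcal/mol; eight in ten differences change by no more than 0.6 kcal/mol; a lower member can be named at B3LYP-D3(BJ)/def2-SVP in 193 pairs: at B3LYP-D3(BJ)/def2-TZVP the same member is lower in 174, the other in none, and the call is too close in 19; this pair was itself counted for the class.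

If a pair is a new one of this class, no correction is applied: the difference at B3LYP-D3(BJ)/def2-SVP is taken over at B3LYP-D3(BJ)/def2-TZVP, and eight times out of ten that misses by 0.6 kcal/mol or less; the lower member stays the lower in 174 of 193 pairs that can be ranked; for a single reaction energy the median shift is 5.7 kcal/mol: at least twice a difference's 0.3 kcal/mol; the accuracy of either level is not what these counts test.

This pair's own difference changes by 0.3 kcal/mol between the two settings, within the rule's 0.6 kcal/mol; the ranking is the same both times: the methoxymethyl member lies lower at B3LYP-D3(BJ)/def2-SVP and at B3LYP-D3(BJ)/def2-TZVP.

How often such an estimate holds was counted on some computed cases of the class; for further cases it may hold less often.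

With the geometries unchanged, a better level, ωB97M-V/def2-TZVP, gives reaction energies of -96.4 kcal/mol for the methoxymethyl member and -94.6 kcal/mol for the ethyl member.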